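Notes to self on the cycloaddition of `N#C[C:4]#[N+:5][O-:6]` with `CC(=O)/[CH:2]=[CH:3]/N(C)C`.

Start from what the drawings show. In the first molecule C4 carries a cyano group and is triply bonded to N5, which bears a formal positive charge; O6 sits at the end with the formal negative charge. In the second molecule the C2-C3 double bond has an acetyl group on C2 and a dimethylamino group on C3, with the two groups trans across the double bond.

The product is `CC(=O)[C@H:2]1[C:4](C#N)=[N:5][O:6][C@@H:3]1N(C)C`. Two bonds form: C4-C2 is a new bond, and O6-C3 closes the ring. C4-N5 drops to a double bond and C2-C3 drops to a single bond. The product ring has five members, with the acetyl group still on C2, the cyano group on C4 and the dimethylamino group on C3 next to the ring oxygen. So the carbon end of the first molecule joins the acetyl-bearing carbon, and the oxygen end joins the amino-bearing carbon.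

At the saddle point the reacting atoms form a ring of five atoms, and the acetyl carbonyl group is s-cis to the reacting C2-C3 double bond. The saddle point and the minima on both sides were optimised at B3LYP-D3(BJ)/def2-SVP; every other level is a single point on those geometries.

Questions I want answered here. How high is the barrier at the geometry's own level? What do the other two levels give for this same step? What does the reaction energy come to at each of them? How far is each of the other barriers from the first?

Convention for the energies: what follows is electronic energy at B3LYP-D3(BJ)/def2-SVP in the gas phase wherever nothing else is named, with each barrier counted from the separated molecules.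

Barriers to start with: with the saddle point and the minima on both sides kept as optimised at B3LYP-D3(BJ)/def2-SVP, the barrier in electronic energy above the separated molecules in the gas phase comes to 3.6 kcal/mol at B3LYP-D3(BJ)/def2-SVP, 5.9 kcal/mol at PBE0-D3(BJ)/def2-TZVP and 7.2 kcal/mol at ωB97X-D/6-311+G(d,p).

Now the reaction energies, same order of levels. The geometry's own level yields a reaction energy in electronic energy between the separate, relaxed molecules of the two sides at B3LYP-D3(BJ)/def2-SVP in the gas phase that comes to -33.6 kcal/mol. Next comes a reaction energy in electronic energy between the separate, relaxed molecules of the two sides at PBE0-D3(BJ)/def2-TZVP//B3LYP-D3(BJ)/def2-SVP in the gas phase that comes to -38.7 kcal/mol. The third calculation has a reaction energy in electronic energy between the separate, relaxed molecules of the two sides at ωB97X-D/6-311+G(d,p)//B3LYP-D3(BJ)/def2-SVP in the gas phase that comes to -41.3 kcal/mol.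

Then the shifts of the barrier against the geometry's own level. For the second level, going from B3LYP-D3(BJ)/def2-SVP to PBE0-D3(BJ)/def2-TZVP//B3LYP-D3(BJ)/def2-SVP, in electronic energy in the gas phase, raises the barrier, counted from the separated molecules, by 2.3 kcal/mol. For the third level, going from B3LYP-D3(BJ)/def2-SVP to ωB97X-D/6-311+G(d,p)//B3LYP-D3(BJ)/def2-SVP, in electronic energy in the gas phase, raises the barrier, counted from the separated molecules, by 3.6 kcal/mol.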